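How far apart do the two carbons of the new bond stand at the transition state of this step? The reaction as drawn is `n1c(nc(N[C@H]([CH2:5])C2(CC2)C)c(F)c1)-c1c2cc(cnc2[nH]c1)F.C(#N)[CH:8]=[CH2:9]>>Fc1cc2c([nH]cc2-c2nc(c(cn2)F)N[C@H]([CH2:5][CH2:9][CH:8]C#N)C2(C)CC2)nc1`. The change drawn is an attack of a carbon radical on an alkene bearing an acceptor group.

In the substrate, C5 is a methylene end that carries the unpaired electron and has a single carbon neighbour. That neighbour bears a hydrogen, an amine nitrogen and a cyclopropane carbon with a methyl group. The amine nitrogen is attached to a fluorinated pyrimidine ring, and this ring carries a fluorinated bicyclic heteroaryl group. All of these groups stand away from the reacting atoms by at least one bond. In the acrylonitrile, C8 bears the cyano group, while C9 is the methylene end and bears none. C5-C9 forms, and C9-C8 becomes single. No bond breaks as drawn. In the product, the unpaired electron sits on C8, next to the cyano group.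

Two questions about the geometry are open. How far has the new bond closed at the transition state, and how far has the alkene bond stretched there? The computed structure has a C5-C9 length of 2.36 Å at the saddle point and C9-C8 measuring 1.35 Å at the saddle. The alkene bond can be set beside its own limits: C9-C8 measuring 1.33 Å at the reactant end and C9-C8 measuring 1.49 Å at the path's end. The new bond appears as C5-C9 measuring 1.54 Å at the end of the path.

How high is the climb, and where does the step finish? For the energies, gas-phase electronic energy is meant, measured from the complex of both partners. Geometries and energies were produced by OrbMol v2, a neural network potential. This addition has a 3.9 kcal/mol barrier. The calculation places the step at a reaction energy of -33.1 kcal/mol, between the path's two minima. A single conformer and arrangement of the partners was followed, and a lower one may exist. The potential was built to copy ωB97M-V/def2-TZVPD.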